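`[CH:4]#[N+:7][CH2-:9].FC(F)[C:6]#[CH:8]>>FC(F)[C:6]1=[CH:8][CH2:9][N:7]=[CH:4]1`

`c1ccc([C:4]#[N+:7][CH2-:9])cc1.FC(F)[C:6]#[CH:8]>>FC(F)[C:6]1=[CH:8][CH2:9][N:7]=[C:4]1c1ccccc1`

The two reactions shown share their class: either one, taken from left to right as drawn, is a 1,3-dipolar cycloaddition of a nitrile ylide to an alkyne.

The group on C4 is the single change between the two structures: a hydrogen atom in the hydrogen member, a phenyl ring in the phenyl member. On the left-hand side of each reaction stand two molecules. One is the nitrile ylide, a chain of three atoms: C4 is triply bonded to N7, which carries the formal positive charge, and N7 is singly bonded to the methylene carbon C9, which carries the formal negative charge. The other is the alkyne, with the difluoromethyl group on C6 and a hydrogen atom on C8, the two carbons of its triple bond. On the right-hand side of each reaction stands one molecule, with a five-membered ring of four carbon atoms and one nitrogen atom. Two bonds are new there: C4-C6 and C9-C8. No bond between two atoms is gone. C6-C8 is a double bond in the ring, and the carbon-nitrogen triple bond of the ylide is a double bond as well. The changed group sits directly on C4, an atom whose bonds change, on both sides: at the end of the ylide on the left, and on the ring atom bonded to C6 on the right.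

Lower means further towards the negative; at 1.0 kcal/mol or less apart, two reaction energies are too close to call; structures are not part of the comparison: reactants and products are those of B3LYP-D3(BJ)/def2-SVP, and so are the harmonic frequencies; a reaction energy is, for both members, the difference between the separate, relaxed molecules of the two sides, left-hand side subtracted from right-hand side; the level B3LYP-D3(BJ)/def2-SVP and the gas phase are common to the four reaction energies; the zero-point-corrected energy of a molecule is its electronic energy together with what its harmonic vibrations hold at absolute zero.

In electronic energy the reaction energy of the hydrogen member is -97.2 kcal/mol and that of the phenyl member -97.9 kcal/mol; neither is named as the lower, since 0.7 kcal/mol is too close to call.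

The hydrogen member's reaction energy in the zero-point-corrected energy amounts to -90.9 kcal/mol, the phenyl member's to -92.2 kcal/mol; the difference comes to 1.3 kcal/mol, and the lower value belongs to the phenyl member.

On paper, the phenyl member's reaction forwards and the hydrogen member's backwards add up to an exchange, whose energy is the phenyl member's reaction energy less the hydrogen member's.

On going from electronic energy to the zero-point-corrected energy the reaction energy of the hydrogen member shifts by +6.3 kcal/mol, the one of the phenyl member by +5.7 kcal/mol: the difference goes from -0.7 kcal/mol to -1.3 kcal/mol, a change of 0.6 kcal/mol.

For this class the count runs over 175 pairs, which draw on 187 reactions: by size, reaction energies shift by 5.7 kcal/mol in the median and differences change by 0.1 kcal/mol; eight in ten differences change by no more than 0.7 kcal/mol; for the 99 pairs that can be ranked in electronic energy, the ranking in the zero-point-corrected energy is the same in 93, reversed in none and too close to call in 6; this pair is one of the pairs counted for the class.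

For a pair of the class that was not counted, the difference in electronic energy is kept as the estimate in the zero-point-corrected energy, with 0.7 kcal/mol either way covering eight cases out of ten; the lower member stays the lower in 93 of 99 pairs that can be ranked; one reaction energy alone shifts by 5.7 kcal/mol in the median, at least double the 0.1 kcal/mol of a difference; the counts compare one setting with the other and give no verdict on the harmonic treatment.

This pair: a change of 0.6 kcal/mol in the difference, within the 0.7 kcal/mol that covers eight pairs in ten; no ranking can be given in electronic energy; in the zero-point-corrected energy the phenyl member is the lower.

How often such an estimate holds was counted on some computed cases of the class; for further cases it may hold less often.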